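Two molecules take part. In the alkene `CCO[CH:3]=[C:2](C)C`, C3 carries an ethoxy group and one hydrogen, and C2, its neighbour across the double bond, carries two methyl groups. The other partner, `[N-:4]=[N+:6]=[O:9]`, is a chain of three atoms, with N4 at one end, N6 in the middle and O9 at the other end. The reaction as drawn is `[N-:4]=[N+:6]=[O:9].CCO[CH:3]=[C:2](C)C>>CCO[C@H:3]1[O:9][N:6]=[N:4][C:2]1(C)C`.

As drawn, from left to right, this step is a 1,3-dipolar cycloaddition of nitrous oxide to an alkene.

Reading across the drawing, O9-C3 forms and N4-C2 forms. C3-C2 drops to a single bond, and O9-N6 drops to a single bond. The product holds a ring of five atoms: O9, N6, N4, C2 and C3. In that ring the ethoxy group stays on C3, beside O9, and the two methyl groups stay on C2, beside N4. The drawing leaves three things open: the place of the transition state, the height of the barrier and the order of events.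

To follow the path, two conventions are needed. Throughout, unless something else is named, barriers are counted from the complex of the two partners and given in electronic energy, in the gas phase, at B3LYP-D3(BJ)/def2-SVP. Likewise, bond orders are Wiberg bond orders in the IAO basis.

Where on the path does the transition state lie? The transition state is reached at 39% of the stretch of the path in which the bonds change. The atoms to look at there are O9 and C3, then N4 and C2. 39% of the way along the stretch of the path in which the bonds change, the electronic energy at B3LYP-D3(BJ)/def2-SVP in the gas phase lies 25.1 kcal/mol above the complex of the two partners; O9-C3 measures 2.22 Å (bond order 0.25), N4-C2 measures 2.00 Å (0.43).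

How high is the barrier? The calculation gives a barrier of 25.1 kcal/mol in electronic energy above the complex of the two partners at B3LYP-D3(BJ)/def2-SVP in the gas phase. Beside it stands a barrier of 29.9 kcal/mol in electronic energy above the complex of the two partners at ωB97M-V/def2-TZVP//B3LYP-D3(BJ)/def2-SVP in the gas phase.

Is this transition state early or late? Early or late is judged here by the bond orders: on average the two forming bonds have come 36% of their way at the transition state (early under 40%, late over 60%), which makes it early; the place on the way, in per cent of the stretch, is a second measure.

Do O9-C3 and N4-C2 change together, or one after the other? Along the path O9-C3 lags behind N4-C2. In numbers, N4-C2 has made half of its change by 42% of the stretch of the path in which the bonds change, and O9-C3 has made half of its change by 63% of that stretch. Along the path the bonds change in one stage.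

The atoms to read once more are O9 and C3, then N4 and C2, now at the far side of the barrier. 100% of the way along the stretch of the path in which the bonds change, the electronic energy at B3LYP-D3(BJ)/def2-SVP in the gas phase lies 3.7 kcal/mol below the complex of the two partners; O9-C3 measures 1.53 Å (bond order 0.84), N4-C2 measures 1.51 Å (0.93).

From the point at 100% of that stretch the energy has 3.4 kcal/mol yet to fall to the minimum at the product end of the path. The step has a reaction energy that comes to -7.1 kcal/mol in electronic energy between the minima at the two ends of the path at B3LYP-D3(BJ)/def2-SVP in the gas phase. B3LYP-D3(BJ)/def2-SVP puts this step's reaction energy too high: on the same geometries ωB97M-V/def2-TZVP gives -14.2 kcal/mol.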